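Question: for the methyl shift `N[N@@H+:8](/[N:1]=[CH:9]\[C-:6]=O)[CH3:2]>>N[NH:8]/[N:1]=[CH:9]\[C:6](=O)[CH3:2]`, how does the computed barrier depend on the level at which the energy is evaluated?

Answer. Start with the drawn structures. In the reactant `N[N@@H+:8](/[N:1]=[CH:9]\[C-:6]=O)[CH3:2]`, N8 carries a formal positive charge and four partners: a hydrogen, an amino group, the methyl carbon C2 and the imine nitrogen N1. N1 is double-bonded to C9, which bears one hydrogen and is joined to C6. C6 carries a formal negative charge and a double bond to oxygen, and it has only these two neighbours. The two charged atoms are thus linked through N1 and C9. In the product `N[NH:8]/[N:1]=[CH:9]\[C:6](=O)[CH3:2]` both formal charges are gone, and the methyl group sits on C6, which is now the carbon of a ketone. C2-N8 breaks and C2-C6 forms, in the same step. The chain from N8 through N1 and C9 to C6 is drawn with the same bonds on both sides of the arrow.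

The saddle point and the minima at both ends of the path were optimised at B3LYP-D3(BJ)/def2-SVP, and the two other levels are single points on those structures. Two things are open. By how much, and in which direction, does each of these two levels shift the barrier? And how high is the barrier at each level?

As a convention, energies are given in electronic energy at B3LYP-D3(BJ)/def2-SVP in the gas phase, unless something else is named, and a barrier is counted from the minimum at the reactant end of the path.

The shifts come before the barriers, one level after the other. For the methyl migration, set against B3LYP-D3(BJ)/def2-SVP, M06-2X/def2-TZVP//B3LYP-D3(BJ)/def2-SVP raises the barrier, counted from the minimum at the reactant end of the path, by 9.3 kcal/mol, both in electronic energy in the gas phase. For the same saddle point, set against B3LYP-D3(BJ)/def2-SVP, ωB97M-V/def2-TZVP//B3LYP-D3(BJ)/def2-SVP raises the barrier, counted from the minimum at the reactant end of the path, by 8.3 kcal/mol, both in electronic energy in the gas phase.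

Now the barriers themselves, in the same order of levels: keeping the structures of the saddle point and of the minima on both sides as B3LYP-D3(BJ)/def2-SVP gave them, the barrier in electronic energy above the minimum at the reactant end of the path in the gas phase is 21.1 kcal/mol at B3LYP-D3(BJ)/def2-SVP, 30.5 kcal/mol at M06-2X/def2-TZVP and 29.4 kcal/mol at ωB97M-V/def2-TZVP.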